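`C[CH2:9]C.N/[CH:6]=[N:1]\O`

C9 is the central carbon of propane and bears two methyl groups and H9. C6 bears an amino group and is double-bonded to N1, and N1 bears a hydroxyl group. The reaction as drawn is `C[CH2:9]C.N/[CH:6]=[N:1]\O>>C[CH:9](C)[CH:6](N)[NH:1]O`. C9-C6 forms, H9-N1 forms, C9-H9 breaks and C6-N1 drops to a single bond, and at the transition state the reacting atoms form a ring of four atoms.

The forecaster reasoned that adding an alkane bond across a double bond in this way should be very costly, because that bond is strong and unpolarized. It argued that the cost of stretching the alkane bond would weigh heavily on the barrier. It reasoned that the light hydrogen would move ahead of the heavy atoms. C9-H9 would already be stretched and H9-N1 largely made before C9 and C6 had closed to bonding distance. The change in C9-H9 should therefore come before the change in C9-C6. The path was expected to run in two stages, with a hydrogen-transferred region ahead of the closure of C9-C6. The forecaster concluded that the transition state would be central.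

Now to the path. The level is B3LYP-D3(BJ)/def2-SVP in the gas phase and the energies are given in electronic energy, unless something else is named; a barrier is counted from the complex of the two partners. By bond order is meant the Wiberg bond order in the IAO basis. The three bonds to watch are C9-C6, H9-N1 and C9-H9: 2% into the stretch of the path in which the bonds change, the electronic energy at B3LYP-D3(BJ)/def2-SVP in the gas phase stands at 37.5 kcal/mol above the complex of the two partners; C9-C6 is 2.47 Å long (bond order 0.01), H9-N1 is 1.74 Å long (0.03), C9-H9 is 1.06 Å long (0.84).

Where does the transition state lie? The transition state lies at 27% of the stretch of the path in which the bonds change. Two comparisons at that point concern C9-C6: at the transition state, H9-N1 is further along than C9-C6, and at the transition state, C9-C6 is less advanced than C9-H9. The blind forecast that the transition state would be central holds: the three forming and breaking bonds have made 50% of their change in bond order at the transition state, on average: by that measure (under 40% early, over 60% late) it is central; where it lies on the way, in per cent of the stretch, is another measure.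

How high does the transition state stand? The calculation gives a barrier in electronic energy above the complex of the two partners at ωB97M-V/def2-TZVP//B3LYP-D3(BJ)/def2-SVP in the gas phase that comes to 91.9 kcal/mol. Along the path itself the climb comes out as a barrier in electronic energy above the complex of the two partners at B3LYP-D3(BJ)/def2-SVP in the gas phase that comes to 89.8 kcal/mol. The blind forecast of 58.0 kcal/mol for the barrier in electronic energy above the complex of the two partners at B3LYP-D3(BJ)/def2-SVP in the gas phase came out 31.8 kcal/mol too low.

In what sequence do C9-H9 and C9-C6 change? The blind forecast that C9-H9 would change before C9-C6 along the path has the numbers leaning in its favour: they put C9-H9 ahead, though not by enough on every measure for a firm call. Each bond has its own mark on the stretch: C9-H9 reaches half of its change at 22% of the stretch of the path in which the bonds change, H9-N1 reaches half of its change at 27% of that stretch and C9-C6 reaches half of its change at 37% of that stretch. As for the shape of the path, the blind forecast that the path would run in two stages does not hold: the path runs in one stage.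

The bond to look at next is C9-C6: 76% into the stretch of the path in which the bonds change, the electronic energy at B3LYP-D3(BJ)/def2-SVP in the gas phase stands at 47.0 kcal/mol above the complex of the two partners; C9-C6 is 2.13 Å long (bond order 0.73), H9-N1 is 1.01 Å long (0.90), C9-H9 is 2.45 Å long (0.00). The point at 76% of that stretch is not the path's end: its energy stands 40.7 kcal/mol above the minimum at the product end of the path. The step has a 6.3 kcal/mol reaction energy in electronic energy between the minima at the two ends of the path at B3LYP-D3(BJ)/def2-SVP in the gas phase.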